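`Clc1cccc(/[N:2]=[CH:8]/[CH:3]=[CH:6]\[CH3:9])c1`

Look first at what sits around the reacting atoms. N2 carries a chlorophenyl ring and a double bond to C8. C8 is joined to C3, C3 is double bonded to C6, and C6 bears the methyl carbon C9, which holds H9. Here is the reaction as drawn: `Clc1cccc(/[N:2]=[CH:8]/[CH:3]=[CH:6]\[CH3:9])c1>>Clc1cccc([NH:2]/[CH:8]=[CH:3]\[CH:6]=[CH2:9])c1`. What has to change? H9-N2 forms and H9-C9 breaks. C9-C6 rises to a double bond and C3-C8 rises to a double bond, while C6-C3 drops to a single bond and C8-N2 drops to a single bond. The step drawn here, read from left to right, is a [1,5] sigmatropic shift of hydrogen from a methyl group, cis to the imine carbon and facing the lone pair of nitrogen, to the nitrogen of a 1-azadiene, giving a dienamine.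

What would you expect from these structures? One would expect the hydrogen to move through a cyclic array with no charged intermediate on the way. The forecaster reasoned that nitrogen should accept the hydrogen somewhat better than carbon. It thought the chlorophenyl ring should help nitrogen accept it as well. And the energy of the whole step? The forecaster argued that the carbon-nitrogen double bond should be worth more than a new terminal carbon-carbon double bond plus enamine conjugation. It reasoned that the extended diene conjugation should narrow the gap. It expected the imine to stay favored and the step to run uphill.

So how high is the climb? Before any figure, fix the convention: energies are given in electronic energy at ωB97M-V/def2-TZVP//B3LYP-D3(BJ)/def2-SVP in the gas phase and a barrier is counted from the reactant at its lowest located minimum, unless something else is named. The calculation finds a barrier of 30.8 kcal/mol above the reactant at its lowest located minimum, in electronic energy at ωB97M-V/def2-TZVP//B3LYP-D3(BJ)/def2-SVP in the gas phase. The blind forecast of 33.0 kcal/mol for the barrier in electronic energy above the reactant at its lowest located minimum at ωB97M-V/def2-TZVP//B3LYP-D3(BJ)/def2-SVP in the gas phase turned out 2.2 kcal/mol too high.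

Now walk from that bare electronic energy to the other kinds. Next comes a barrier of 28.0 kcal/mol above the reactant at its lowest located minimum, in electronic energy with zero-point energy at ωB97M-V/def2-TZVP//B3LYP-D3(BJ)/def2-SVP in the gas phase. Enthalpy is the following kind, and there you have a barrier of 27.3 kcal/mol above the reactant at its lowest located minimum, in enthalpy at ωB97M-V/def2-TZVP//B3LYP-D3(BJ)/def2-SVP in the gas phase. Free energy brings a barrier of 29.1 kcal/mol above the reactant at its lowest located minimum, in free energy (harmonic, 1 atm) at ωB97M-V/def2-TZVP//B3LYP-D3(BJ)/def2-SVP in the gas phase. What about the low modes? Their treatment gives a barrier of 28.9 kcal/mol above the reactant at its lowest located minimum, in free energy (low modes after Grimme, 1 atm) at ωB97M-V/def2-TZVP//B3LYP-D3(BJ)/def2-SVP in the gas phase. The standard state of a free energy for dissolved species is the fixed concentration to which that energy is referred. On that footing the harmonic treatment gives a barrier of 29.1 kcal/mol above the reactant at its lowest located minimum, in free energy (harmonic, 1 M) at ωB97M-V/def2-TZVP//B3LYP-D3(BJ)/def2-SVP in the gas phase. The low-mode treatment gives a barrier of 28.9 kcal/mol above the reactant at its lowest located minimum, in free energy (low modes after Grimme, 1 M) at ωB97M-V/def2-TZVP//B3LYP-D3(BJ)/def2-SVP in the gas phase.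

Now keep the geometries and vary the level. Keeping the structures of the saddle point and of the minima on both sides as B3LYP-D3(BJ)/def2-SVP gave them, the barrier in electronic energy above the reactant at its lowest located minimum in the gas phase is 26.3 kcal/mol at B3LYP-D3(BJ)/def2-SVP, 32.0 kcal/mol at B3LYP/6-31G(d), 28.9 kcal/mol at B3LYP-D3(BJ)/def2-TZVP, 27.6 kcal/mol at ωB97X-D/def2-SVP and 30.8 kcal/mol at ωB97M-V/def2-TZVP. Take the comparisons with the geometry's own level one at a time. To begin, set against B3LYP-D3(BJ)/def2-SVP, B3LYP/6-31G(d)//B3LYP-D3(BJ)/def2-SVP raises the barrier, counted from the reactant at its lowest located minimum, by 5.7 kcal/mol; both barriers are in electronic energy in the gas phase. Next, set against B3LYP-D3(BJ)/def2-SVP, B3LYP-D3(BJ)/def2-TZVP//B3LYP-D3(BJ)/def2-SVP raises the barrier, counted from the reactant at its lowest located minimum, by 2.6 kcal/mol; both barriers are in electronic energy in the gas phase. Finally, set against B3LYP-D3(BJ)/def2-SVP, ωB97X-D/def2-SVP//B3LYP-D3(BJ)/def2-SVP raises the barrier, counted from the reactant at its lowest located minimum, by 1.3 kcal/mol; both barriers are in electronic energy in the gas phase.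

And the medium? Going from the gas phase to a conductor-like polarizable continuum model of acetonitrile at B3LYP-D3(BJ)/def2-SVP, in electronic energy, raises the barrier, counted from the reactant at its lowest located minimum, by 1.5 kcal/mol. Then, going from the gas phase to the SMD (solvation model based on density) continuum model of acetonitrile at B3LYP-D3(BJ)/def2-SVP, in electronic energy, raises the barrier, counted from the reactant at its lowest located minimum, by 1.2 kcal/mol. Now the other solvent: going from the gas phase to a conductor-like polarizable continuum model of toluene at B3LYP-D3(BJ)/def2-SVP, in electronic energy, moves the barrier, counted from the reactant at its lowest located minimum, by 0.8 kcal/mol: the two values count as about the same. Once more, going from the gas phase to the SMD (solvation model based on density) continuum model of toluene at B3LYP-D3(BJ)/def2-SVP, in electronic energy, moves the barrier, counted from the reactant at its lowest located minimum, by 0.3 kcal/mol: the two values count as about the same.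

Where does the step lead? You find a reaction energy of 0.1 kcal/mol between the minima at the two ends of the path, in electronic energy at B3LYP-D3(BJ)/def2-SVP in the gas phase. You also have a reaction energy of 1.6 kcal/mol between the minima at the two ends of the path, in electronic energy at ωB97M-V/def2-TZVP//B3LYP-D3(BJ)/def2-SVP in the gas phase. The calculation adds a reaction energy of 2.5 kcal/mol between the reactant and the product, each at its lowest located minimum, in electronic energy at ωB97M-V/def2-TZVP//B3LYP-D3(BJ)/def2-SVP in the gas phase. The blind forecast of 5.0 kcal/mol for the reaction energy in electronic energy between the reactant and the product, each at its lowest located minimum at ωB97M-V/def2-TZVP//B3LYP-D3(BJ)/def2-SVP in the gas phase turned out 2.5 kcal/mol too high.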